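`Clc1ccc(-c2cc[n:5][c:8]([N:9]=[N+:4]=[N-:1])c2)cc1`

I start with what is drawn. An azide group sits on C8. C8 is bonded to the ring nitrogen N5, so the azide and N5 are neighbours across one carbon. A chlorophenyl group stands on the ring carbon opposite N5. I write the step down: `Clc1ccc(-c2cc[n:5][c:8]([N:9]=[N+:4]=[N-:1])c2)cc1>>Clc1ccc(-c2cc[n:5]3[n:1][n:4][n:9][c:8]3c2)cc1`. As drawn, from left to right, this step is an azide-tetrazole ring closure. The new bond is N5-N1, and nothing is drawn as breaking. The six-membered ring stays. The product carries a second ring of five atoms, fused to it.

How high is the climb? I have no number yet, so I take up the forecaster's reasoning. The forecaster reasoned that the ring nitrogen would act as a modestly good nucleophile. It argued that the cost would lie in bending the azide at N4 and in losing its linear conjugation. It pictured the lowest minimum of the reactant with the azide turned away from N5, and it assumed that this turning would add to the barrier. The forecaster judged the effect of the chlorophenyl group to be small. It expected the fused tetrazole to lie slightly below the open azide, with a mildly exothermic step.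

Now I fix the ground for every energy: what follows is electronic energy at ωB97M-V/def2-TZVP on geometries from B3LYP-D3(BJ)/def2-SVP in the gas phase wherever nothing else is named, with each barrier counted from the reactant at its lowest located minimum. For this step the calculation gives a barrier of 20.2 kcal/mol in electronic energy above the reactant at its lowest located minimum at ωB97M-V/def2-TZVP//B3LYP-D3(BJ)/def2-SVP in the gas phase. On the height of that climb, the blind forecast of 22.0 kcal/mol for the barrier in electronic energy above the reactant at its lowest located minimum at ωB97M-V/def2-TZVP//B3LYP-D3(BJ)/def2-SVP in the gas phase lies 1.8 kcal/mol over the calculated value and counts as a hit.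

Where do I count from? Only one molecule is drawn on each side, so there are no partners to bring together. The reactant end of the path is a starting point of its own. From that minimum I read a barrier of 20.2 kcal/mol in electronic energy above the minimum at the reactant end of the path at ωB97M-V/def2-TZVP//B3LYP-D3(BJ)/def2-SVP in the gas phase.

Now I hold the geometries fixed and change the level. Keeping the structures of the saddle point and of the minima on both sides as B3LYP-D3(BJ)/def2-SVP gave them, the barrier in electronic energy above the reactant at its lowest located minimum in the gas phase is 20.6 kcal/mol at B3LYP-D3(BJ)/def2-SVP, 18.6 kcal/mol at B3LYP/6-31G(d), 17.9 kcal/mol at B3LYP-D3(BJ)/6-31G(d), 22.0 kcal/mol at ωB97X-D/def2-SVP and 20.2 kcal/mol at ωB97M-V/def2-TZVP. I take the shifts one at a time. Set against B3LYP-D3(BJ)/def2-SVP, B3LYP/6-31G(d)//B3LYP-D3(BJ)/def2-SVP lowers the barrier, counted from the reactant at its lowest located minimum, by 2.1 kcal/mol, both in electronic energy in the gas phase. Next, set against B3LYP-D3(BJ)/def2-SVP, B3LYP-D3(BJ)/6-31G(d)//B3LYP-D3(BJ)/def2-SVP lowers the barrier, counted from the reactant at its lowest located minimum, by 2.7 kcal/mol, both in electronic energy in the gas phase. Then, set against B3LYP-D3(BJ)/def2-SVP, ωB97X-D/def2-SVP//B3LYP-D3(BJ)/def2-SVP raises the barrier, counted from the reactant at its lowest located minimum, by 1.4 kcal/mol, both in electronic energy in the gas phase.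

The continuum solvents come last. Going from the gas phase to a conductor-like polarizable continuum model of acetonitrile at B3LYP-D3(BJ)/def2-SVP, in electronic energy, lowers the barrier, counted from the reactant at its lowest located minimum, by 1.4 kcal/mol. With the second model, going from the gas phase to the SMD (solvation model based on density) continuum model of acetonitrile at B3LYP-D3(BJ)/def2-SVP, in electronic energy, lowers the barrier, counted from the reactant at its lowest located minimum, by 2.2 kcal/mol. I change the solvent now. Going from the gas phase to a conductor-like polarizable continuum model of toluene at B3LYP-D3(BJ)/def2-SVP, in electronic energy, moves the barrier, counted from the reactant at its lowest located minimum, by 0.7 kcal/mol, which counts as about the same. Again with the second model, going from the gas phase to the SMD (solvation model based on density) continuum model of toluene at B3LYP-D3(BJ)/def2-SVP, in electronic energy, lowers the barrier, counted from the reactant at its lowest located minimum, by 1.4 kcal/mol.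

I turn to where the step leads. The path shows a 1.5 kcal/mol reaction energy in electronic energy between the minima at the two ends of the path at B3LYP-D3(BJ)/def2-SVP in the gas phase. It also shows a -4.0 kcal/mol reaction energy in electronic energy between the minima at the two ends of the path at ωB97M-V/def2-TZVP//B3LYP-D3(BJ)/def2-SVP in the gas phase. The step has a -4.0 kcal/mol reaction energy in electronic energy between the separate, relaxed molecules of the two sides at ωB97M-V/def2-TZVP//B3LYP-D3(BJ)/def2-SVP in the gas phase. The blind forecast of -4.0 kcal/mol for the reaction energy in electronic energy between the separate, relaxed molecules of the two sides at ωB97M-V/def2-TZVP//B3LYP-D3(BJ)/def2-SVP in the gas phase is exactly the calculated value and counts as a hit.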